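A: Take `C[S@H+:9][Si-:5](C1CCC1)C1CCC1>>C[S:9][SiH:5](C1CCC1)C1CCC1`: S9-H9 breaks and Si5-H9 forms, with H9 passing from sulfur to silicon.

B: What else do the structures show?

A: In the reactant, sulfur carries the positive formal charge and silicon the negative one; the product carries neither. Sulfur and silicon stay joined on both sides, and the methyl group and the two cyclobutyl groups keep their places as drawn.

B: Name the step for me.

A: As drawn, from left to right, this step is a shift of a hydrogen from sulfur to silicon in the Lewis adduct of a silylene with a single thiol molecule, the second half of the insertion into the S-H bond, computed in the gas phase.

B: Then two questions are open. How high is the saddle point between these two minima, and how far does that figure move from one kind of energy to the next?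

A: Let us fix the convention first. Unless the sentence names something else, read every energy as electronic energy at ωB97M-V/def2-TZVP on geometries from B3LYP-D3(BJ)/def2-SVP in the gas phase and every barrier as measured from the reactant at its lowest located minimum. Start with the bare electronic energy. The hydrogen shift has a barrier that comes to 13.7 kcal/mol above the reactant at its lowest located minimum, in electronic energy at ωB97M-V/def2-TZVP//B3LYP-D3(BJ)/def2-SVP in the gas phase.

B: Add the zero-point energy. What then?

A: The shift has a barrier that comes to 11.7 kcal/mol above the reactant at its lowest located minimum, in electronic energy with zero-point energy at ωB97M-V/def2-TZVP//B3LYP-D3(BJ)/def2-SVP in the gas phase. At B3LYP-D3(BJ)/def2-SVP in the gas phase, electronic energy with zero-point energy in place of electronic energy lowers the barrier, counted from the reactant at its lowest located minimum, by 2.0 kcal/mol.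

B: Enthalpy next?

A: Here the saddle point stands at a barrier that comes to 11.5 kcal/mol above the reactant at its lowest located minimum, in enthalpy at ωB97M-V/def2-TZVP//B3LYP-D3(BJ)/def2-SVP in the gas phase.

B: What quantity comes next, and how do you define it?

A: The free energy of activation is the difference in Gibbs free energy between the transition state and the reactant, the quantity that enters the rate constant in transition state theory.

B: And its value with all modes treated as harmonic?

A: The calculation gives a barrier that comes to 11.6 kcal/mol above the reactant at its lowest located minimum, in free energy (harmonic, 1 atm) at ωB97M-V/def2-TZVP//B3LYP-D3(BJ)/def2-SVP in the gas phase.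

B: What happens when the low modes get their own treatment?

A: The treatment after Grimme yields a barrier that comes to 11.7 kcal/mol above the reactant at its lowest located minimum, in free energy (low modes after Grimme, 1 atm) at ωB97M-V/def2-TZVP//B3LYP-D3(BJ)/def2-SVP in the gas phase.

B: One choice remains, the standard state. What does changing it do?

A: The step carries a barrier that comes to 11.7 kcal/mol above the reactant at its lowest located minimum, in free energy (low modes after Grimme, 1 M) at ωB97M-V/def2-TZVP//B3LYP-D3(BJ)/def2-SVP in the gas phase. The harmonic treatment yields a barrier that comes to 11.6 kcal/mol above the reactant at its lowest located minimum, in free energy (harmonic, 1 M) at ωB97M-V/def2-TZVP//B3LYP-D3(BJ)/def2-SVP in the gas phase.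

B: Where does the step lead, once H9 sits on silicon?

A: The path ends with a reaction energy that comes to -53.9 kcal/mol between the minima at the two ends of the path, in electronic energy at ωB97M-V/def2-TZVP//B3LYP-D3(BJ)/def2-SVP in the gas phase. It also shows a reaction energy that comes to -51.4 kcal/mol between the minima at the two ends of the path, in electronic energy at B3LYP-D3(BJ)/def2-SVP in the gas phase.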